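How far along its path does the saddle point of this step lie, and does the step go with the other steps of its class?

At the reactant end of the path, before any bond has started to change, stands one molecule, `CCc1ccc(-c2nsc(=O)o2)cc1`; the step as drawn, with labels on the reacting atoms, is `CCc1ccc(-[c:8]2[n:6][s:5][c:2](=O)[o:1]2)cc1>>CCc1ccc([C:8]#[N+:6][S-:5])cc1.O=[C:2]=[O:1]`.

As drawn, from left to right, this step is a loss of carbon dioxide from a 1,3,4-oxathiazol-2-one to a nitrile sulfide.

The reactant holds a five-membered ring of two carbons, one nitrogen, one sulfur and one oxygen. Going round it, the labels run C8, N6, S5, C2, O1, and O1 is bonded back to C8. C8 bears a para-ethylphenyl group, joined to it through a single bond. C2 bears a carbonyl oxygen outside the ring. N6, S5 and O1 carry no group at all: each is bonded only to its two neighbours in the ring.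

Two bonds break in this step, C8-O1 and S5-C2, and no bond forms between atoms that were apart. Cutting these two ring bonds divides the ring into two fragments. One fragment holds C2, O1 and the carbonyl oxygen. The other holds C8, N6 and S5, with the para-ethylphenyl group still on C8. The five ring atoms are shared out between the products, three in one and two in the other.

The fragment with C2 is carbon dioxide, `O=[C:2]=[O:1]`, in which O1 and the carbonyl oxygen are both drawn with double bonds to C2. The fragment with C8 is the nitrile sulfide `CCc1ccc([C:8]#[N+:6][S-:5])cc1`, an open chain that runs from the para-ethylphenyl group through C8 and N6 to S5. In it C8-N6 is drawn as a triple bond, N6 carries a formal positive charge and S5 a formal negative charge. N6 and S5 stay bonded to each other from one end of the step to the other. The para-ethylphenyl group and its ethyl group are drawn alike on both sides.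

A bond's progress is the share made of its change in Wiberg bond order from end to end of the path; the energies, electronic, in the gas phase, at B3LYP-D3(BJ)/def2-SVP, count from the minimum at the reactant end of the path.

The step has a barrier of 33.5 kcal/mol and a reaction energy of +8.5 kcal/mol.

At the saddle point C8-O1 measures 2.05 Å (bond order 0.27) and S5-C2 measures 2.19 Å (bond order 0.53).

At the saddle point the two breaking bonds have come 62% of their way on the mean; its class, 201 steps computed alike, has a median of 62%, with eight of ten from 61% to 63%: this step lies at that median.

These steps split at their median reaction energy, +8.4 kcal/mol: the less uphill half has its saddle points at a median of 62%, the other half at 62%: within a point of each other: in this class the two halves do not part; this step is of the more uphill half.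

Its class beside two others computed alike, in the order of their median reaction energies; each gives that median and the median of how far the bonds have come at the saddle points: a 1,3-dipolar cycloaddition of a nitrile imine to an imine, 39 steps: -52.4 kcal/mol, 21%; a [2+2] cycloaddition of a ketene with an alkene to a cyclobutanone, 53 steps: -28.4 kcal/mol, 41%; this step's class, 201 steps: +8.4 kcal/mol, 62%.

Over the steps of this step's class the bond in C8-O1's place is the further along at the saddle point in 100 of every 100, the one in S5-C2's place in 0; in 0 the two are level or no call can be made; in this step C8-O1 is the further along.

In this step's class the bonds have come within one point of the class's median in eight of ten or more of the steps: so much to allow for on a next step of the class. With the geometries unchanged, a better level, ωB97M-V/def2-TZVP, gives this step a barrier of 41.0 kcal/mol. ωB97M-V/def2-TZVP also gives this step a reaction energy of +17.2 kcal/mol, though it may overshoot there. At ωB97M-V/def2-TZVP the median reaction energy for this step's class would be about +17 kcal/mol in place of +8.4 kcal/mol.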